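Bonds to account for in `CC/[CH:5]=[CH:2]\[CH2:8][O:7][C:9]#[N:1]>>CC[C@H:5]([CH:2]=[CH2:8])[N:1]=[C:9]=[O:7]`: N1-C5 forms and O7-C8 breaks, in one step, with the reacting atoms in a ring of six at the transition state. The reactant is an allyl cyanate. O7 carries the cyano group, C9 triple-bonded to N1, and sits on the methylene carbon C8. C8 is joined to C2, and C2 is double-bonded to C5, the other end of the allyl part. C5 bears one hydrogen and an ethyl group, drawn Z, on the same side of the double bond as C8. Along the allyl carbons, C2-C5 drops to a single bond and C8-C2 rises to a double bond, with C8 now a methylene end. Along the cyanate atoms, N1-C9 drops to a double bond and C9-O7 rises to a double bond. The product is an isocyanate: C5, now a stereocentre, carries the new group through N1.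

47 reactions that we have computed ourselves make up a card (a summary in numbers, counted over reactions of one class) of this reaction's class: each is, as drawn, a [3,3]-sigmatropic rearrangement of an allylic cyanate or thiocyanate to an isocyanate or isothiocyanate; these reactions all start from an allyl cyanate. From one of the card's reactions to the next the (Z) group on the end carbon of the allyl part of the cyanate changes; nothing else that is drawn differs among them. Measured from the minimum at the reactant end of the path, every barrier here is an electronic energy at ωB97M-V/def2-TZVP//B3LYP-D3(BJ)/def2-SVP in the gas phase. Half of the card's barriers lie under 18.9 kcal/mol, half over it; the middle eight tenths reach from 13.8 kcal/mol to 21.0 kcal/mol. Tried on its own members, each left out in turn, the median of the others misses the calculated barrier by 1.7 kcal/mol on the mean; 70% of these estimates lie within two kcal/mol. The other members' median gives this reaction 19.0 kcal/mol. 18.5 kcal/mol is the barrier from this reaction's own calculation. That lies inside the span of the card's middle eight tenths. By 0.5 kcal/mol the estimate is too high: a miss smaller than the card's mean error, 1.7 kcal/mol. At the saddle point, eight of ten of the card's reactions show N1-C5 at 2.42 Å to 2.66 Å; estimate 2.52 Å, calculation 2.48 Å; eight of ten of the card's reactions show O7-C8 at 2.02 Å to 2.08 Å; estimate 2.04 Å, calculation 2.02 Å.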